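Notes to self, on one ring closure. Start at the reactant end of the path, with every bond as drawn in `O=C([N-][N+]#Cc1ccccc1Cl)C1CC1`. The whole step, with labels on the reacting atoms, is `Clc1ccccc1[C:7]#[N+:5][N-:2][C:3](C1CC1)=[O:8]>>Clc1ccccc1-[c:7]1[o:8][c:3](C2CC2)[n:2][n:5]1`.

As drawn, from left to right, this step is a ring closure of an N-acyl nitrile imine to a 1,3,4-oxadiazole.

Reading the reactant atom by atom: C7 bears the chlorophenyl ring and is drawn triple-bonded to N5. N5 carries the formal positive charge and N2 the formal negative charge. N2 is bonded to C3, and C3 bears the cyclopropyl group and a double bond to O8. So the reacting atoms make an open chain, C7, N5, N2, C3, O8, with C7 and O8 as its two ends.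

The bond that forms is C7-O8. The drawn product has a five-membered ring of two carbons, two nitrogens and one oxygen, and it shows no formal charges. In the drawing, N2-C3 rises to a double bond and C3-O8 drops to a single bond. C7-N5, triple in the reactant, is a ring bond in the product. The chlorophenyl ring and the cyclopropyl group stand on both sides of the arrow as they are, and no atom leaves, so reactant and product are isomers.

That is all the drawing gives. The rest needs numbers, and two conventions go down here for later reading. Unless the sentence names something else, read every energy as electronic energy at B3LYP-D3(BJ)/def2-SVP in the gas phase and every barrier as measured from the minimum at the reactant end of the path. Also, the bond orders are of Wiberg's kind, in the IAO basis.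

How high is the barrier? The calculation has a 6.7 kcal/mol barrier in electronic energy above the minimum at the reactant end of the path at B3LYP-D3(BJ)/def2-SVP in the gas phase, with a 5.1 kcal/mol barrier in electronic energy above the minimum at the reactant end of the path at ωB97M-V/def2-TZVP//B3LYP-D3(BJ)/def2-SVP in the gas phase right beside it.

Where does the transition state lie? The transition state lies at 33% of the stretch of the path in which the bonds change.

What do C7 and O8 show at that point? Once 33% of the stretch of the path in which the bonds change lies behind, the electronic energy at B3LYP-D3(BJ)/def2-SVP in the gas phase has come to 6.7 kcal/mol above the minimum at the reactant end of the path; C7-O8 measures 2.28 Å (bond order 0.22).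

And how far has the bond change come at the transition state? Judged by how far the bond change has come at the transition state, 18% (under 40% early, over 60% late), the transition state is early; the per cent of the stretch says where it lies on the way, which is another measure.

Along the path the bonds change in one stage.

Keep watching C7-O8: once 52% of the stretch of the path in which the bonds change lies behind, the electronic energy at B3LYP-D3(BJ)/def2-SVP in the gas phase has come to 5.3 kcal/mol above the minimum at the reactant end of the path; C7-O8 measures 2.06 Å (bond order 0.40).

Where on the path does C7-O8 reach the midpoint of its change? C7-O8 reaches half of its change at 63% of the stretch of the path in which the bonds change.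

Stay on the same pair of atoms, C7 and O8: once 98% of the stretch of the path in which the bonds change lies behind, the electronic energy at B3LYP-D3(BJ)/def2-SVP in the gas phase has come to 17.5 kcal/mol below the minimum at the reactant end of the path; C7-O8 measures 1.47 Å (bond order 0.98).

At 98% of that stretch the path is not yet at its end: the energy there lies 9.8 kcal/mol above the minimum at the product end of the path.

The step as a whole comes to a -27.3 kcal/mol reaction energy in electronic energy between the minima at the two ends of the path at B3LYP-D3(BJ)/def2-SVP in the gas phase. On the same geometries the more reliable ωB97M-V/def2-TZVP gives this step a reaction energy of -36.7 kcal/mol.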